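`CC[C:6]#[N+:2][CH2-:5].O=[N+]([O-])c1ccc([C:4]#[CH:8])cc1>>CC[C:6]1=[N:2][CH2:5][C:4](c2ccc([N+](=O)[O-])cc2)=[CH:8]1`

`CC[C:6]#[N+:2][CH2-:5].CC(C)(C)[C:4]#[CH:8]>>CC[C:6]1=[N:2][CH2:5][C:4](C(C)(C)C)=[CH:8]1`

The two reactions shown share their class: either one, taken from left to right as drawn, is a 1,3-dipolar cycloaddition of a nitrile ylide to an alkyne.

The group on C4 is the one change between the two reactions: a 4-nitrophenyl group in the 4-nitrophenyl member, a tert-butyl group in the tert-butyl member. The left-hand side of each reaction holds two molecules. One is the nitrile ylide, common to both members: C5 is a methylene end with a formal negative charge, N2 carries a formal positive charge, and C6, joined to N2 by a triple bond, bears an ethyl group. The other is the alkyne, with a triple bond between C4 and C8; C8 bears a hydrogen atom and C4 bears the group that varies.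

The right-hand side of each reaction is one molecule, a five-membered ring with one nitrogen atom. Its atoms run C6, N2, C5, C4, C8. The new bonds are C6-C8 and C5-C4, and no bond is drawn as broken. C8-C4 is a double bond on the right-hand side, the carbon-nitrogen triple bond of the ylide appears as a double bond in the ring, and the formal charges on N2 and C5 are gone.

On both sides the varied group is bonded directly to C4, an atom whose bonds change; on the right-hand side C4 is the ring atom between C5 and C8. In the 4-nitrophenyl member the atom attached to C4 is a carbon of the benzene ring, with the nitro group para to it. In the tert-butyl member that atom is a quaternary carbon carrying three methyl groups.

Neither the level nor the medium changes: each number is a reaction energy at B3LYP-D3(BJ)/def2-SVP in the gas phase; two reaction energies within 1.0 kcal/mol of each other are too close to call; otherwise the more negative one is named as the lower; reactants and products keep the structures optimised at B3LYP-D3(BJ)/def2-SVP, where their harmonic frequencies are computed as well; either member's reaction energy is a difference between the separate, relaxed molecules of the two sides: right-hand side less left-hand side; in the free energies the temperature is 298.15 K and each molecule is an ideal gas at 1 atm; a product that is one molecule has less free motion than the two reactants had, and only the free energy counts that loss of entropy.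

The 4-nitrophenyl member has a reaction energy of -95.1 kcal/mol in electronic energy, the tert-butyl member one of -93.2 kcal/mol: the 4-nitrophenyl member is lower in reaction energy by 1.9 kcal/mol.

In free energy the 4-nitrophenyl member shows a reaction energy of -76.5 kcal/mol, the tert-butyl member one of -74.8 kcal/mol: a difference of 1.7 kcal/mol, and the 4-nitrophenyl member lies lower.

Run the tert-butyl member's reaction forwards and the 4-nitrophenyl member's backwards, on paper: the energy of that exchange is the tert-butyl member's reaction energy less the 4-nitrophenyl member's.

On going from electronic energy to free energy the reaction energy of the 4-nitrophenyl member shifts by +18.6 kcal/mol, the one of the tert-butyl member by +18.4 kcal/mol; with its sign, the difference is +1.9 kcal/mol before and +1.7 kcal/mol after the change, 0.2 kcal/mol apart.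

Within the class (175 counted pairs from 187 reactions), 0.4 kcal/mol is the median size of a difference's change, 19.3 kcal/mol that of a reaction energy's shift; in eight pairs out of ten the change is 0.8 kcal/mol or less; ranking is possible in electronic energy for 99 pairs: in free energy the ranking comes out the same in 82, opposite in none, too close to call in 17; that count includes this pair.

If the pair is a new one of this class, take the difference as it stands in electronic energy and use that value in free energy: eight pairs out of ten stay within 0.8 kcal/mol; the ranking is kept in 82 of 99 ranked pairs; for a single reaction energy the median shift is 19.3 kcal/mol, two times the difference's 0.4 kcal/mol or more; the 0.8 kcal/mol reflects how the differences scatter, not how accurate the harmonic treatment is.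

Carried over unchanged, this pair's difference would be off by 0.2 kcal/mol, within the 0.8 kcal/mol allowed; the ranking is the same both times: the 4-nitrophenyl member lies lower in electronic energy and in free energy.

How often such an estimate holds was counted on some computed cases of the class; for further cases it may hold less often.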